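Read as drawn, the nitrile oxide `CC(C)[C:4]#[N+:9][O-:6]` carries an isopropyl group on C4, and C4 is joined to N9, which bears O6. The alkene `C/[CH:8]=[CH:5]/Cl` has a substituent at each end: C8 bears a methyl group and C5 bears a chlorine. The reactive ends of the nitrile oxide are C4 and O6, and the ends of the alkene are C8 and C5, so two pairings are open.

In the chloro-bearing carbon at oxygen path, `CC(C)[C:4]#[N+:9][O-:6].C/[CH:8]=[CH:5]/Cl>>CC(C)[C:4]1=[N:9][O:6][C@@H:5](Cl)[C@@H:8]1C`, C4-C8 forms and O6-C5 forms. In the chloro-bearing carbon at carbon path, `CC(C)[C:4]#[N+:9][O-:6].C/[CH:8]=[CH:5]/Cl>>CC(C)[C:4]1=[N:9][O:6][C@@H:8](C)[C@@H:5]1Cl`, C4-C5 forms and O6-C8 forms. On either path C8-C5 drops to a single bond, C4-N9 drops from a triple to a double bond, and a five-membered ring closes through C4, N9, O6 and the two alkene carbons. The products are `CC(C)[C:4]1=[N:9][O:6][C@@H:5](Cl)[C@@H:8]1C` and `CC(C)[C:4]1=[N:9][O:6][C@@H:8](C)[C@@H:5]1Cl`. Chlorine stands on the ring carbon bonded to O6 in the one and on the ring carbon bonded to C4 in the other.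

What should these two substituents do to the choice of pairing? A forecast could be made from the structures alone. The forecaster reasoned that both substituents would donate electron density into the double bond. It reasoned that each would push the largest frontier coefficient onto the carbon free of that substituent, and it judged that chlorine would do this more strongly than the methyl group. The forecaster thought that C8 would be the site best suited for bonding to C4, and that C5 would be the better match for O6. The forecaster argued that the inductive pull of chlorine would leave C5 somewhat positive, which would suit a partial negative charge developing on O6. The forecaster expected that the chloro-bearing carbon at oxygen path would have the lower barrier, and it guessed a figure for the gap.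

Barriers are counted from the separated molecules; unless something else is named they are given in electronic energy, in the gas phase, at ωB97M-V/def2-TZVP//B3LYP-D3(BJ)/def2-SVP. The blind forecast that the chloro-bearing carbon at oxygen path would have the lower barrier does not hold: the barrier in electronic energy above the separated molecules at ωB97M-V/def2-TZVP//B3LYP-D3(BJ)/def2-SVP in the gas phase on the chloro-bearing carbon at carbon path, 14.0 kcal/mol, is lower than that on the chloro-bearing carbon at oxygen path, 15.2 kcal/mol. On the size of the separation, the blind forecast of 2.5 kcal/mol for the gap by which the chloro-bearing carbon at oxygen path would lie below the other, both barriers taken in electronic energy above the separated molecules at ωB97M-V/def2-TZVP//B3LYP-D3(BJ)/def2-SVP in the gas phase, came out 3.7 kcal/mol too large.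

Now the saddle points themselves, where the reacting atoms form a ring of five atoms on each path. Changes in bonding there need a common measure, and here bond orders are Wiberg bond orders in the IAO basis, at B3LYP-D3(BJ)/def2-SVP. The optimised structure on the one fork has 2.14 Å for C4-C8 and 2.37 Å for O6-C5 at the transition state of the chloro-bearing carbon at oxygen path. The rival saddle point has 2.18 Å for C4-C5 and 2.30 Å for O6-C8 at the transition state of the chloro-bearing carbon at carbon path.

The verdict of the calculation on the fork is plain to state: the chloro-bearing carbon at carbon path is favoured over the chloro-bearing carbon at oxygen path, of the paths computed. As for the margin, the barrier in electronic energy above the separated molecules at ωB97M-V/def2-TZVP//B3LYP-D3(BJ)/def2-SVP in the gas phase of the chloro-bearing carbon at carbon path lies 1.2 kcal/mol below that of the chloro-bearing carbon at oxygen path.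

What, then, sets the two transition states apart? On overall progress, the mean share of their change in bond order that the two forming bonds have made at the transition state of the chloro-bearing carbon at oxygen path, 27%, and that at the transition state of the chloro-bearing carbon at carbon path, 28%, are about the same. On the balance between the two forming bonds, the synchronicity at the transition state of the chloro-bearing carbon at oxygen path, 0.77, is smaller than that at the transition state of the chloro-bearing carbon at carbon path, 0.90. As for position along the path, the transition state is early in both paths.

Turning from the saddle points to the products, the reaction energy in electronic energy between the separate, relaxed molecules of the two sides at ωB97M-V/def2-TZVP//B3LYP-D3(BJ)/def2-SVP in the gas phase on the chloro-bearing carbon at oxygen path, -51.6 kcal/mol, is lower than that on the chloro-bearing carbon at carbon path, -49.9 kcal/mol. Finally, for the reader to set beside the margin above, the barrier in electronic energy above the separated molecules at B3LYP-D3(BJ)/def2-SVP in the gas phase on the chloro-bearing carbon at carbon path, 9.1 kcal/mol, is lower than that on the chloro-bearing carbon at oxygen path, 10.6 kcal/mol.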